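Start with the reactant, `C/[N:9]=[CH:6]/[O:4][c:8]1ccc(-c2cccc(C#N)c2)cn1`. N9 carries a methyl group and is double-bonded to C6. C6 carries one hydrogen and O4. O4 is bound to C8, a carbon of the six-membered pyridine ring, directly beside the ring nitrogen. The ring's other substituent, a cyanophenyl group, stands on the carbon opposite C8. Whole step as drawn: `C/[N:9]=[CH:6]/[O:4][c:8]1ccc(-c2cccc(C#N)c2)cn1>>C[N:9]([CH:6]=[O:4])[c:8]1ccc(-c2cccc(C#N)c2)cn1`. As drawn, from left to right, this step is a Chapman rearrangement.

Reading the two sides against each other: C8-O4 breaks and C8-N9 forms, so the ring carbon trades its oxygen for N9. O4-C6 rises to a double bond and C6-N9 drops to a single bond. In the product N9 holds three carbons: the methyl carbon, C6 and C8. C6 ends up as a formyl group, still with its hydrogen. The methyl group, the cyanophenyl group and the cyano group keep all their bonds as drawn.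

The structures come from B3LYP-D3(BJ)/def2-SVP: the saddle point and the minima on both sides were optimised there, and each other level below is a single point on them. Open questions for later me: how high is this saddle point above the reactant? How far does that number differ from level to level? And what happens to the reaction energy across the same levels?

Unless something else is named, barriers are counted from the reactant at its lowest located minimum and given in electronic energy, in the gas phase, at B3LYP-D3(BJ)/def2-SVP. The step has a 38.9 kcal/mol barrier at B3LYP-D3(BJ)/def2-SVP in the gas phase, in electronic energy, above the reactant at its lowest located minimum. The single points start with a 38.3 kcal/mol barrier at B3LYP-D3(BJ)/def2-TZVP//B3LYP-D3(BJ)/def2-SVP in the gas phase, in electronic energy, above the reactant at its lowest located minimum. Next comes a 38.5 kcal/mol barrier at ωB97M-V/def2-TZVP//B3LYP-D3(BJ)/def2-SVP in the gas phase, in electronic energy, above the reactant at its lowest located minimum. The remaining single point gives a 38.6 kcal/mol barrier at ωB97X-D/6-311+G(d,p)//B3LYP-D3(BJ)/def2-SVP in the gas phase, in electronic energy, above the reactant at its lowest located minimum.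

Now the other end of the path, the product. The optimisation level itself gives a -23.9 kcal/mol reaction energy at B3LYP-D3(BJ)/def2-SVP in the gas phase, in electronic energy, between the reactant and the product, each at its lowest located minimum. The single points, in the same order, start with a -22.3 kcal/mol reaction energy at B3LYP-D3(BJ)/def2-TZVP//B3LYP-D3(BJ)/def2-SVP in the gas phase, in electronic energy, between the reactant and the product, each at its lowest located minimum. Next comes a -21.9 kcal/mol reaction energy at ωB97M-V/def2-TZVP//B3LYP-D3(BJ)/def2-SVP in the gas phase, in electronic energy, between the reactant and the product, each at its lowest located minimum. The remaining one gives a -24.2 kcal/mol reaction energy at ωB97X-D/6-311+G(d,p)//B3LYP-D3(BJ)/def2-SVP in the gas phase, in electronic energy, between the reactant and the product, each at its lowest located minimum.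

Back to the saddle point, for the shifts against the level where the structures were optimised, taken in the same order as before. In electronic energy in the gas phase, the change from B3LYP-D3(BJ)/def2-SVP to B3LYP-D3(BJ)/def2-TZVP//B3LYP-D3(BJ)/def2-SVP moves the barrier, counted from the reactant at its lowest located minimum, by 0.6 kcal/mol: the two values count as about the same. For the next level, in electronic energy in the gas phase, the change from B3LYP-D3(BJ)/def2-SVP to ωB97M-V/def2-TZVP//B3LYP-D3(BJ)/def2-SVP moves the barrier, counted from the reactant at its lowest located minimum, by 0.4 kcal/mol: the two values count as about the same. And for the remaining one, in electronic energy in the gas phase, the change from B3LYP-D3(BJ)/def2-SVP to ωB97X-D/6-311+G(d,p)//B3LYP-D3(BJ)/def2-SVP moves the barrier, counted from the reactant at its lowest located minimum, by 0.3 kcal/mol: the two values count as about the same.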